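What has to happen to the bonds of the two molecules in `C[CH:9]=[N+:7]=[N-:8].CN(C)[C:4]#[N:2]>>CN(C)[C:4]1=[N:2][N:8]=[N:7][C@H:9]1C`?

C9-C4 and N8-N2 have to be made, while C9-N7 drops to a single bond and C4-N2 drops to a double bond. The step drawn here, read from left to right, is a 1,3-dipolar cycloaddition of a diazo compound to a nitrile.

The diazo compound is diazoethane, `C[CH:9]=[N+:7]=[N-:8]`, and the nitrile is dimethylcyanamide, `CN(C)[C:4]#[N:2]`. In diazoethane the three reacting atoms stand in a row: C9, N7, N8. C9 is the carbon end of that row; it carries a methyl group and one hydrogen, and it is drawn with a double bond to N7. N7 is the middle atom and bears the formal positive charge. N8 is the terminal atom, bears the formal negative charge and has N7 as its sole neighbour. N7-N8 is drawn as a double bond, in the diazo compound and in the product alike. In dimethylcyanamide the two reacting atoms are C4 and N2, joined by a triple bond. C4 carries the dimethylamino group, and N2 is the terminal atom of the nitrile, with no substituent on it. The two ends of the diazo row pair with the two ends of the nitrile: C9 with C4, N8 with N2.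

The new bonds close a five-membered ring of C9, C4, N2, N8 and N7, `C[C@@H:9]1[N:7]=[N:8][N:2]=[C:4]1N(C)C`, with the three nitrogen atoms in a row. The formal charges of the diazo compound are gone from the product. C9 now bears the methyl group and its hydrogen beside its bonds to C4 and N7, and it is drawn as a stereocentre. C4 bears the dimethylamino group and a double bond to N2.

The geometries come from B3LYP-D3(BJ)/def2-SVP; the barriers, electronic energies in the gas phase, count from the separated molecules. This step's barrier is 23.3 kcal/mol at M06-2X/def2-TZVP and 21.4 kcal/mol at ωB97M-V/def2-TZVP: it moves by -1.9 kcal/mol. The 47 steps of its class computed alike show -1.8 kcal/mol in the median for that change, eight of ten between -2.9 kcal/mol and -1.0 kcal/mol: this step lies inside that span. In eight of ten or more of these steps the class's median, added to the barrier at M06-2X/def2-TZVP, gave the barrier at ωB97M-V/def2-TZVP to within 1.1 kcal/mol: on a next step of the class computed alike allow for that much. On this step itself 23.3 kcal/mol with the median added gives 21.5 kcal/mol, 0.1 kcal/mol from the 21.4 kcal/mol at ωB97M-V/def2-TZVP: within that allowance; with nothing added the two barriers lie 1.9 kcal/mol apart; this step is one of the 47 steps counted.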